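`C[N+:3]([B-:8](F)(F)[CH2:9][C:5](c1cccc(Cl)c1)=[CH2:2])=[CH2:7]`

The bond C2-C7 has to be made and the bond C9-B8 has to be broken in `C[N+:3]([B-:8](F)(F)[CH2:9][C:5](c1cccc(Cl)c1)=[CH2:2])=[CH2:7]>>C[N:3]([B:8](F)F)[CH2:7][CH2:2][C:5](c1cccc(Cl)c1)=[CH2:9]`. As drawn, from left to right, this step is a transfer of the allyl group from boron to the imine carbon within the adduct of an allylborane with an imine, over a ring of six, giving an aminoborane.

What does the reactant hold at the boron and the nitrogen? Boron B8 carries two fluorines, the carbon C9 and the nitrogen N3, and it bears a formal negative charge. Nitrogen N3 carries a methyl group and a formal positive charge, and a double bond joins it to C7, a methylene end.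

What makes up the allyl group? C9 is a methylene group bonded to C5. C5 carries a phenyl ring with a chlorine at a meta position, and a double bond joins C5 to C2, the other methylene end.

What happens to the bonds between these atoms? C2-C5 drops to a single bond, and C5-C9 rises to a double bond. N3-C7 drops to a single bond.

Which atoms take part in the ring? At the saddle point the reacting atoms C2, C5, C9, B8, N3 and C7 form a ring of six, in a boat shape.

What is new in the product? A carbon chain runs from N3 over C7 and C2 to C5, C9 stands as a methylene end, and B8 has three neighbours, two fluorines and N3. Neither N3 nor B8 bears a formal charge.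

Electronic energies in the gas phase, barriers from the reactant at its lowest located minimum; both levels on geometries from B3LYP-D3(BJ)/def2-SVP. The barrier of this step: 12.5 kcal/mol at B3LYP-D3(BJ)/def2-SVP; 13.9 kcal/mol at B3LYP-D3(BJ)/def2-TZVP; the move, +1.4 kcal/mol. The moves of 192 steps computed alike in its class have the median +1.4 kcal/mol; eight of ten moves range from +1.0 kcal/mol to +1.9 kcal/mol: this step lies inside that span. The barrier at B3LYP-D3(BJ)/def2-SVP with the class's median added came within 0.5 kcal/mol of the barrier at B3LYP-D3(BJ)/def2-TZVP in eight of ten or more of these steps: allow for as much on a next step of the class. The bare distance between this step's two barriers is 1.4 kcal/mol; the sum comes to 13.9 kcal/mol with the median, 0.0 kcal/mol away: within the allowance. This step is one of the 192 steps counted.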